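The first reactant, `[CH2-:1][N+:4]#[C:8]C(C)(C)C`, is a chain of three reacting atoms: the methylene carbon C1 carries the formal negative charge, the nitrogen N4 next to it carries the formal positive charge, and C8 is drawn with a triple bond to N4. A tert-butyl group sits on C8, while C1 bears only hydrogen atoms. The second reactant, `[CH:7]1=[CH:9]C1`, is a three-membered carbon ring whose double bond joins C9 and C7; each of these two atoms bears one hydrogen atom and is tied to the same ring methylene group. In the product `CC(C)(C)[C:8]1=[N:4][CH2:1][C@H:7]2C[C@@H:9]12` the bond C8-C9 forms and the bond C1-C7 forms, N4-C8 drops to a double bond, C9-C7 drops to a single bond, and the three-membered ring stays intact, fused to a new five-membered ring along C9-C7. The whole change reads `CC(C)(C)[C:8]#[N+:4][CH2-:1].C1[CH:9]=[CH:7]1>>CC(C)(C)[C:8]1=[N:4][CH2:1][C@H:7]2C[C@@H:9]12`. How high does the saddle point of this step lie? And which number is meant by that height, when one and the same saddle point can be described in several kinds of energy? A convention comes before any value: energies are given in electronic energy at ωB97M-V/def2-TZVP//B3LYP-D3(BJ)/def2-SVP in the gas phase, unless something else is named, and a barrier is counted from the complex of the two partners. In this convention the calculation finds a barrier of 4.3 kcal/mol in electronic energy above the complex of the two partners at ωB97M-V/def2-TZVP//B3LYP-D3(BJ)/def2-SVP in the gas phase. The vibrational ground state of each structure is the next thing to include, and going from electronic energy to electronic energy with zero-point energy at B3LYP-D3(BJ)/def2-SVP in the gas phase moves the barrier, counted from the complex of the two partners, by 0.3 kcal/mol, which counts as about the same. The value then stands as a barrier of 4.6 kcal/mol in electronic energy with zero-point energy above the complex of the two partners at ωB97M-V/def2-TZVP//B3LYP-D3(BJ)/def2-SVP in the gas phase. The enthalpy of activation is the difference in heat content between the saddle point and its starting point, made up of the electronic energy, the zero-point energy and the thermal terms at the chosen temperature. For this step, going from electronic energy to enthalpy at B3LYP-D3(BJ)/def2-SVP in the gas phase moves the barrier, counted from the complex of the two partners, by 0.7 kcal/mol, which counts as about the same. The computed result is a barrier of 3.6 kcal/mol in enthalpy above the complex of the two partners at ωB97M-V/def2-TZVP//B3LYP-D3(BJ)/def2-SVP in the gas phase. The free energy follows, with all vibrations treated as harmonic: going from electronic energy to free energy (harmonic, 1 atm) at B3LYP-D3(BJ)/def2-SVP in the gas phase raises the barrier, counted from the complex of the two partners, by 2.3 kcal/mol. This places the saddle point at a barrier of 6.6 kcal/mol in free energy (harmonic, 1 atm) above the complex of the two partners at ωB97M-V/def2-TZVP//B3LYP-D3(BJ)/def2-SVP in the gas phase. What becomes of this number when the low modes are treated differently? With that treatment, going from electronic energy to free energy (low modes after Grimme, 1 atm) at B3LYP-D3(BJ)/def2-SVP in the gas phase raises the barrier, counted from the complex of the two partners, by 1.6 kcal/mol. The optimised structures then yield a barrier of 5.9 kcal/mol in free energy (low modes after Grimme, 1 atm) above the complex of the two partners at ωB97M-V/def2-TZVP//B3LYP-D3(BJ)/def2-SVP in the gas phase. The last variable is the standard state. With harmonic modes the step has a barrier of 6.6 kcal/mol in free energy (harmonic, 1 M) above the complex of the two partners at ωB97M-V/def2-TZVP//B3LYP-D3(BJ)/def2-SVP in the gas phase. With both changes applied, the same saddle point is described by a barrier of 5.9 kcal/mol in free energy (low modes after Grimme, 1 M) above the complex of the two partners at ωB97M-V/def2-TZVP//B3LYP-D3(BJ)/def2-SVP in the gas phase.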